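The question is how the step `c1ccc([C:9]#[N+:4][CH2-:3])cc1.CC(C)[C:8]#[CH:2]>>CC(C)[C:8]1=[CH:2][C:9](c2ccccc2)=[N:4][CH2:3]1` runs, bond by bond, and how high its barrier is. In the first molecule a phenyl group sits on C9, C9 is triple-bonded to N4, and N4 carries the methylene end C3, with a formal positive charge on N4 and a formal negative charge on C3. In the second molecule an isopropyl group sits on C8, and C2 is the terminal alkyne carbon with its one hydrogen. Partner A is `[CH2-:3][N+:4]#[C:9]c1ccccc1`, which bears C3, N4 and C9, and partner B is `[CH:2]#[C:8]C(C)C`, which bears C2 and C8. As drawn, from left to right, this step is a 1,3-dipolar cycloaddition of a nitrile ylide to an alkyne. Two bonds form: C9-C2 and C3-C8. C2-C8 and N4-C9 are each drawn as a triple bond on the left and as a double bond on the right. The product is a five-membered ring that keeps the phenyl and isopropyl groups as substituents. C3 ends up on the carbon with the isopropyl group, and C9 ends up on the terminal carbon.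

The forecaster reasoned that the filled orbital of partner A would meet the empty orbital of partner B. It expected that orbital to have its largest lobe on C3, which is probably mistaken: in a nitrile ylide like this one, the filled orbital is usually taken to be largest on the nitrile carbon, C9. The forecaster concluded that C3-C8 would be further along than C9-C2 at the transition state. It expected C3-C8 to be the tighter contact there and C9-C2 to be clearly longer. The forecaster thought that the linear carbon C9 would bend toward C2 only late. From the same orbital picture, the forecaster argued that joining C3 to C8 would be the poorer electronic match and should raise the barrier.

The next thing to settle is the size of the two contacts at the transition state. The optimised structure has C9-C2 at 2.45 Å and C3-C8 at 2.51 Å at the transition state. The forecast of 2.55 Å for C9-C2 was 0.10 Å too long, which counts as a hit. As for the other contact, the forecast of 2.25 Å for C3-C8 was 0.26 Å too short. The path ends with C9-C2 at 1.48 Å at the product end of the path and C3-C8 at 1.51 Å.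

How far has each bond come? The bond orders are of Wiberg's kind, in the IAO basis and the charges are IAO charges, at B3LYP-D3(BJ)/def2-SVP. On that scale the structure has a C9-C2 bond order of 0.21 at the transition state and a C3-C8 bond order of 0.20. C9-C2 has covered 18% of the way to its product bond order, and C3-C8 has covered 20% of the way to its product bond order. The blind forecast that C3-C8 would be further along than C9-C2 at the transition state does not hold: at the transition state, C3-C8 and C9-C2 are about equally far along. The two forming bonds show a synchronicity of 0.97 at the transition state. The bonds already present in the partners stand at a C2-C8 bond order of 2.65 at the transition state and a C3-N4 bond order of 1.47. The saddle point is early, and the path runs in one stage.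

How high is the climb to this point? Unless the sentence names something else, read every energy as electronic energy at ωB97M-V/def2-TZVP on geometries from B3LYP-D3(BJ)/def2-SVP in the gas phase and every barrier as measured from the separated molecules. The calculation gives a barrier of 9.9 kcal/mol in electronic energy above the separated molecules at ωB97M-V/def2-TZVP//B3LYP-D3(BJ)/def2-SVP in the gas phase. The blind forecast of 13.0 kcal/mol for the barrier in electronic energy above the separated molecules at ωB97M-V/def2-TZVP//B3LYP-D3(BJ)/def2-SVP in the gas phase was 3.1 kcal/mol too high. On the cost of bending both partners into shape, the 9.8 kcal/mol of electronic energy to distort partner A, the 7.2 kcal/mol of electronic energy to distort partner B and the electronic interaction energy of -10.0 kcal/mol between them add up to the barrier of 7.0 kcal/mol in electronic energy above the separated molecules at B3LYP-D3(BJ)/def2-SVP in the gas phase. The step ends with a reaction energy that comes to -96.2 kcal/mol in electronic energy between the separate, relaxed molecules of the two sides at ωB97M-V/def2-TZVP//B3LYP-D3(BJ)/def2-SVP in the gas phase.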